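The forecaster pictured `CC(C)(C)[S:8][O:5][CH2:1][C:9]#[C:4]CC#N>>CC(C)(C)[S@:8](=[O:5])[C:4](CC#N)=[C:9]=[CH2:1]` as one cyclic shift of electrons around a ring of five atoms: O5, C1, C9, C4 and S8. The step drawn here, read from left to right, is a [2,3]-sigmatropic rearrangement of a propargylic sulfenate to an allenyl sulfoxide. What can be read from the drawing before anything is computed? In the reactant S8 carries the tert-butyl group and O5; O5 is joined to the methylene carbon C1; C1 stands on the alkyne carbon C9; and C9 is triply bonded to C4, which bears the cyanomethyl group. In the product S8 carries the tert-butyl group, O5 and C4, while C4, C9 and C1 form an allene. So C4-S8 forms and C1-O5 breaks. C4-C9 drops to a double bond, C9-C1 rises to a double bond and O5-S8 rises to a double bond.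

What would the forecaster make of this? It reasoned that the shift required no charge separation. It expected that to keep the barrier down. The forecaster argued that the tert-butyl group on S8 should not raise the barrier much. The forecaster reasoned that the cyanomethyl group would make C4 somewhat more electrophilic and lower the barrier slightly. The unsubstituted methylene C1 was thought to leave the carbon-oxygen cleavage unhindered. The forecaster judged the step clearly downhill because a weak sulfur-oxygen single bond would give way to a sulfur-oxygen double bond. The forecaster assumed that turning the alkyne into an allene would cost little. It inferred that the transition state should sit early, with C1-O5 only moderately stretched and C4-S8 still long. The forecaster concluded with a figure for the barrier and one for each of these two distances.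

What has to be known to test any of this? A claim about a transition state rests on the distances that define it, so the distances come before anything else. What happens to the bond that has to break? The calculation starts from C1-O5 measuring 1.44 Å at the reactant end of the path and arrives at C1-O5 measuring 1.79 Å at the transition state. The forecast of 1.95 Å for C1-O5 proved 0.16 Å too long. And what of the bond that has to form? The path ends on C4-S8 measuring 1.85 Å at the product end of the path, and on the way it passes C4-S8 measuring 2.13 Å at the transition state. The forecast of 2.40 Å for C4-S8 proved 0.27 Å too long.

An energy is the next thing to pin down, and a number of that kind means nothing until its terms are fixed. Unless something else is named, an energy here is an electronic energy at ωB97M-V/def2-TZVP on geometries from B3LYP-D3(BJ)/def2-SVP in the gas phase and a barrier is counted from the reactant at its lowest located minimum. What separates the two ends of the step? The balance of the whole step stands at a -6.6 kcal/mol reaction energy in electronic energy between the reactant and the product, each at its lowest located minimum at ωB97M-V/def2-TZVP//B3LYP-D3(BJ)/def2-SVP in the gas phase. How high is the pass between those ends? The calculation gives a barrier of 18.6 kcal/mol in electronic energy above the reactant at its lowest located minimum at ωB97M-V/def2-TZVP//B3LYP-D3(BJ)/def2-SVP in the gas phase. The blind forecast of 16.0 kcal/mol for the barrier in electronic energy above the reactant at its lowest located minimum at ωB97M-V/def2-TZVP//B3LYP-D3(BJ)/def2-SVP in the gas phase proved 2.6 kcal/mol too low.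

Two distances still sit on different scales, since one bond joins carbon to sulfur and the other joins carbon to oxygen. A common measure is needed, and its terms have to be fixed as well. By bond order is meant the Wiberg bond order in the IAO basis, by charge the IAO charge, at B3LYP-D3(BJ)/def2-SVP. What do the two drawn changes look like on that measure? The calculation assigns a bond order of 0.54 for C4-S8 at the transition state and a bond order of 0.54 for C1-O5. The drawing also asks the rest of the ring to change, and a careful reader will want those values too. The rest of the ring carries a bond order of 1.38 for C9-C1, a bond order of 1.08 for O5-S8 and a bond order of 2.19 for C4-C9.

How far along the road to the product do the two main bonds stand? C4-S8 has covered 67% of the way to its product bond order at the transition state; C1-O5 has covered 43% of the way to its product bond order. C4-S8 is further along than C1-O5 at the transition state, and the calculation assigns a synchronicity of 0.79 at the transition state. Does anything interrupt the way from reactant to product? The path has a single stage. One question remains: where on that way does the transition state sit? The two forming and breaking bonds have made 55% of their change in bond order on average at the transition state. The blind forecast that the transition state would be early does not hold: the transition state is central.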